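`COC(=O)[C:9](C(=O)OC)([CH3:5])[O:2][C:1](C)=[O:7]`

This case turns on a single crowded-looking centre only in the sense of its count of groups: C9 carries four substituents, namely two methyl ester groups, a methyl group whose carbon is C5, and the acetoxy group through its oxygen O2. C1 is the carbonyl carbon of that acetoxy group; it is bonded to O2 by a single bond, to O7 by a double bond, and to a methyl group of its own. H5 is one of the three hydrogens on C5.

The reaction as drawn is `COC(=O)[C:9](C(=O)OC)([CH3:5])[O:2][C:1](C)=[O:7]>>COC(=O)[C:9](C(=O)OC)=[CH2:5].C[C:1](=[O:2])[OH:7]`. As drawn, from left to right, this step is an ester pyrolysis (syn elimination of an acid from a carboxylic or carbonic ester).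

Three drawn bonds are at stake: H5-O7 forms, H5-C5 breaks and C9-O2 breaks. In the same step C5-C9 rises to a double bond, O2-C1 rises to a double bond and C1-O7 drops to a single bond. The two methyl ester groups stand unchanged on C9 on both sides of the arrow. O2 ends as the carbonyl oxygen of the acid, and O7 ends as its hydroxyl oxygen, bearing the former H5.

The drawing alone leaves open what happens between these structures, and the calculation supplies that. It finds that the reacting atoms C9, O2, C1, O7, H5 and C5 form a ring of six atoms at the transition state. The path runs in one stage. For the energies below, unless the sentence names something else, read every energy as electronic energy at B3LYP-D3(BJ)/def2-SVP in the gas phase and every barrier as measured from the minimum at the reactant end of the path. By bond order is meant the Wiberg bond order in the IAO basis, by charge the IAO charge.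

Where on the path does the transition state lie? The transition state lies at 67% of the stretch of the path in which the bonds change.

Attention there belongs to H5, with its two partners C5 and O7, and to the pair C9 and O2. 67% of the way along the stretch of the path in which the bonds change, the electronic energy at B3LYP-D3(BJ)/def2-SVP in the gas phase lies 45.6 kcal/mol above the minimum at the reactant end of the path; H5-O7 measures 1.31 Å (bond order 0.36), H5-C5 measures 1.30 Å (0.48), C9-O2 measures 1.98 Å (0.36).

How high does the transition state stand? The calculation gives a 45.6 kcal/mol barrier above the minimum at the reactant end of the path, in electronic energy at B3LYP-D3(BJ)/def2-SVP in the gas phase. Beside it the calculation places a 51.7 kcal/mol barrier above the minimum at the reactant end of the path, in electronic energy at ωB97M-V/def2-TZVP//B3LYP-D3(BJ)/def2-SVP in the gas phase.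

How far have the forming and breaking bonds come at this transition state? At the transition state the three forming and breaking bonds stand, on average, at 53% of their change in bond order; under 40% counts as early and over 60% as late, so it is central; the per cent of the stretch measures something else, the place on the way.

Then H5-O7, H5-C5 and C9-O2 come up once more. 95% of the way along the stretch of the path in which the bonds change, the electronic energy at B3LYP-D3(BJ)/def2-SVP in the gas phase lies 30.1 kcal/mol above the minimum at the reactant end of the path; H5-O7 measures 0.99 Å (bond order 0.74), H5-C5 measures 1.74 Å (0.09), C9-O2 measures 2.11 Å (0.10).

At 95% of that stretch the path is not yet at its end: the energy there lies 27.8 kcal/mol above the minimum at the product end of the path. The step has a reaction energy that comes to 2.3 kcal/mol between the minima at the two ends of the path, in electronic energy at B3LYP-D3(BJ)/def2-SVP in the gas phase.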